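What exactly changes in this sulfur ring when it comes apart, and at which atoms?

Take the reaction as drawn: `CC(C)C[C@:6]1(C)[CH:9]=[CH:5][CH2:8][S:2]1(=O)=O>>CC(C)C/[C:6](C)=[CH:9]\[CH:5]=[CH2:8].O=[S:2]=O`. As drawn, from left to right, this step is a cheletropic loss of sulfur dioxide from a 3-sulfolene to a diene.

Start with what sits at the reacting atoms. The reactant is a five-membered ring made of S2, C6, C9, C5 and C8. S2 carries two oxygens, each drawn with a double bond, and these oxygens take no part in the list of changing bonds. The two ring neighbours of S2 are C6 and C8. C8 is a methylene carbon: it bears two hydrogens, and its remaining partner is C5. C6 is a quaternary carbon: beside S2 and C9 it bears a methyl group and an isobutyl group, and the drawing gives it a defined configuration. Between these two carbons lies the one double bond of the ring, C9-C5, with one hydrogen on each of its carbons.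

Now the changes. Sulfur has two bonds to carbon in the ring, and both are lost: C6-S2 breaks and C8-S2 breaks. S2 leaves with its two oxygens as sulfur dioxide, a separate molecule. The four carbons C6, C9, C5 and C8 stay linked in the same chain, and what changes among them is the place of the double bonds: C9-C5 drops to a single bond, C6-C9 rises to a double bond, and C5-C8 rises to a double bond. The new organic product is an open chain with its two double bonds joined through C9-C5. C6 now bears its methyl and isobutyl groups at one end and is a stereocentre no longer, C8 is a terminal methylene at the other end, and as drawn the isobutyl group stands on the same side of C6-C9 as C5.

Counted from the reactant at its lowest located minimum; in this class one molecule passes through the saddle point; all at B3LYP-D3(BJ)/def2-SVP, geometries and harmonic frequencies too, as an ideal gas at 298.15 K and 1 atm. From electronic to Gibbs free energy a barrier adds three changes: zero-point energy, thermal enthalpy, and entropy times minus the temperature. In electronic energy 23.9 kcal/mol, in free energy 19.8 kcal/mol: this reaction's correction comes to -4.1 kcal/mol. The entropy term alone comes to -2.4 kcal/mol: a single molecule keeps its translation and nearly all its rotation on the way to the saddle point. Four in five of 488 counted reactions of the class show a correction from -3.3 kcal/mol to -1.8 kcal/mol, median -2.6 kcal/mol; here it lies under that range. What to try on a further reaction of the class: take off 2.6 kcal/mol, allow a margin of 0.8 kcal/mol; at least four cases in five stayed inside that. Here: 23.9 kcal/mol less 2.6 kcal/mol leaves 21.3 kcal/mol, against 19.8 kcal/mol computed: 1.5 kcal/mol apart, outside the margin.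

How often such an estimate holds was counted on some computed cases of the class; for further cases it may hold less often.

On the same geometries the more reliable ωB97M-V/def2-TZVP gives this step an electronic barrier of 35.3 kcal/mol.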